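`CC[C:5](C(=[OH+])[C:2](C)=[CH2:6])=[CH2:3]`

A methyl group on C2, an ethyl group on C5 and two methylene ends, C6 and C3, are what the drawn reaction places on the reacting atoms: `CC[C:5](C(=[OH+])[C:2](C)=[CH2:6])=[CH2:3]>>CC[C:5]1=C(O)[C+:2](C)[CH2:6][CH2:3]1`.

The step drawn here, read from left to right, is a Nazarov cyclisation.

What is the reactant? It is a ketone protonated on oxygen, `[CH2:6]=[C:2](C)C(=[OH+])[C:5](=[CH2:3])CC`, with the formal positive charge on that oxygen. The central carbon bears this oxygen and has two carbon neighbours, C2 and C5. Each neighbour opens an alkene arm: C2 is double-bonded to C6, and C5 is double-bonded to C3.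

What sits at the four reacting carbons? C2 carries its methyl group and C5 its ethyl group, and both are bonded directly to the central carbon. C3 and C6 are the outer ends of the arms. Each carries two hydrogens and no other substituent.

Which bonds change? One bond forms: C6-C3, which links the two methylene ends. C6-C2 drops to a single bond, and C5-C3 drops to a single bond.

What is new in the product? The product, `CC[C:5]1=C(O)[C+:2](C)[CH2:6][CH2:3]1`, contains a five-membered carbon ring. C3 and C6 are now ring methylene groups. The oxygen is a neutral hydroxyl group on the central carbon, and that carbon is drawn double-bonded to C5, which keeps its ethyl group. C2 keeps its methyl group and bears the formal positive charge.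

Gas phase, electronic energies, barriers from the reactant at its lowest located minimum; the geometries come from B3LYP-D3(BJ)/def2-SVP.

This step's barrier reads 12.1 kcal/mol at B3LYP-D3(BJ)/def2-SVP and 12.0 kcal/mol at B3LYP-D3(BJ)/def2-TZVP, a move by -0.1 kcal/mol.

The class's own record, 133 steps computed alike: a median move of -0.4 kcal/mol, eight of ten from -1.4 kcal/mol to +0.2 kcal/mol: this step lies inside that span.

Between B3LYP-D3(BJ)/def2-SVP and B3LYP-D3(BJ)/def2-TZVP the class's median move is small, -0.4 kcal/mol: on a next step of this class computed alike it is the allowance that counts: 1.0 kcal/mol around the barrier at B3LYP-D3(BJ)/def2-SVP with the median added, as in eight of ten or more of these steps.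

For this step the sum is 11.7 kcal/mol and the barrier at B3LYP-D3(BJ)/def2-TZVP 12.0 kcal/mol: 0.3 kcal/mol apart, within the allowance; with nothing added the two barriers lie 0.1 kcal/mol apart; this step is one of the 133 steps counted.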